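What does the drawing of `CC(=O)OC[C@:4]1(C(F)(F)F)[CH2:8][C:7](=O)[O:9]1` settle by itself? It shows a ring of four atoms: C4, C8, C7 and O9. C4 is the quaternary ring carbon, and outside the ring it bears a trifluoromethyl group and an acetoxymethyl arm. C8 is a methylene, and C7 is a carbonyl carbon bonded to the ring oxygen O9. The drawing alone names no bond as the one to go, and both exits have to be laid out.

The first exit is `CC(=O)OC[C@:4]1(C(F)(F)F)[CH2:8][C:7](=O)[O:9]1>>CC(=O)OC[C:4](C(F)(F)F)=[O:9].O=[C:7]=[CH2:8]`. Here C8-C4 breaks and O9-C7 breaks. O9 remains on C4 as a ketone oxygen, and C8 remains on C7 in the ketene. The second exit is `CC(=O)OC[C@@:4]1(C(F)(F)F)[CH2:8][C:7](=O)[O:9]1>>CC(=O)OC[C:4](C(F)(F)F)=[CH2:8].O=[C:7]=[O:9]`. Here C8-C7 breaks and C4-O9 breaks. C8 remains on C4 as the methylene end of an alkene, and O9 remains on C7 in carbon dioxide. Each exit opens the ring at two of its four bonds, and the two pairs share no bond. The reactants drawn for the two exits are mirror images, and either enantiomer can take either exit.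

What should one expect before any energy is known? The forecaster reasoned that carbon dioxide loss would leave C4 with cation character. It reasoned that the trifluoromethyl group and the acetoxymethyl arm would oppose that charge. The forecaster argued that ketene loss would send negative charge onto O9 on its way to a ketone oxygen, and that the same two groups would stabilise that charge. The forecaster expected that the ketene path would have the lower barrier, and that a definite gap would separate the two.

To weigh the two exits, heights are needed, and what follows is electronic energy at ωB97M-V/def2-TZVP on geometries from B3LYP-D3(BJ)/def2-SVP in the gas phase wherever nothing else is named, with each barrier counted from the reactant at its lowest located minimum. The blind forecast that the loss of a ketene path would have the lower barrier does not hold: the barrier in electronic energy above the reactant at its lowest located minimum at ωB97M-V/def2-TZVP//B3LYP-D3(BJ)/def2-SVP in the gas phase on the loss of a ketene path, 54.3 kcal/mol, is higher than that on the loss of carbon dioxide path, 46.7 kcal/mol. As for the gap, the blind forecast of 6.0 kcal/mol for the gap by which the loss of a ketene path would lie below the other, both barriers taken in electronic energy above the reactant at its lowest located minimum at ωB97M-V/def2-TZVP//B3LYP-D3(BJ)/def2-SVP in the gas phase, came out 13.6 kcal/mol too large.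

Heights leave the structures of the saddle points open. What has to be known next is their shape, and by bond order is meant the Wiberg bond order in the IAO basis, at B3LYP-D3(BJ)/def2-SVP. The ketene exit shows C8-C4 at 1.84 Å and O9-C7 at 2.27 Å at the transition state of the loss of a ketene path. There, C8-C4 has made 43% of its change in bond order, and O9-C7 has made 83% of its change in bond order. The second exit shows C8-C7 at 1.81 Å and C4-O9 at 2.11 Å at the transition state of the loss of carbon dioxide path. There, C8-C7 has made 45% of its change in bond order, and C4-O9 has made 76% of its change in bond order.

With structures and heights in hand, the comparison can be stated. The loss of carbon dioxide path is favoured over the loss of a ketene path, of the paths computed. The barrier in electronic energy above the reactant at its lowest located minimum at ωB97M-V/def2-TZVP//B3LYP-D3(BJ)/def2-SVP in the gas phase of the loss of carbon dioxide path lies 7.6 kcal/mol below that of the loss of a ketene path.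

Within each exit, do the two breaking bonds keep pace? At the transition state of the loss of a ketene path, O9-C7 is further along than C8-C4, and at the transition state of the loss of carbon dioxide path, C4-O9 is further along than C8-C7. Where do the saddle points stand between reactant and products? The transition state is late in both paths.

What of the products themselves, once apart? The reaction energy in electronic energy between the separate, relaxed molecules of the two sides at ωB97M-V/def2-TZVP//B3LYP-D3(BJ)/def2-SVP in the gas phase on the loss of carbon dioxide path, -8.4 kcal/mol, is lower than that on the loss of a ketene path, 36.0 kcal/mol.

A sceptic also asks what the geometry method says of the same two saddle points. The barrier in electronic energy above the reactant at its lowest located minimum at B3LYP-D3(BJ)/def2-SVP in the gas phase on the loss of a ketene path, 54.5 kcal/mol, is higher than that on the loss of carbon dioxide path, 42.1 kcal/mol.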